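`Clc1ccc([N:2]=[N+:6]=[N-:1])cc1.c1csc([C:7]#[CH:4])c1`

The question: for the step drawn below, how high is the barrier at the level where the saddle point was found, and what do the other levels give on those structures?

In the azide, N2 carries a chlorophenyl group, N1 is the terminal nitrogen, and N6 stands between them. In the alkyne, C7 carries a thiophene ring and C4 carries a hydrogen. The reaction as drawn is `Clc1ccc([N:2]=[N+:6]=[N-:1])cc1.c1csc([C:7]#[CH:4])c1>>Clc1ccc(-[n:2]2[n:6][n:1][cH:4][c:7]2-c2cccs2)cc1`. The step drawn here, read from left to right, is a 1,3-dipolar cycloaddition of an azide to an alkyne. Two bonds form, N2-C7 and N1-C4, so the nitrogen with the chlorophenyl group ends up bonded to the carbon with the thiophene ring. The product holds a new five-membered ring, and the two aromatic groups stand on neighbouring atoms of that ring. The drawing shows C7-C4 as a triple bond in the alkyne and N6-N1 as a double bond in the azide, and both of these bonds lie inside the ring of the product.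

The saddle point and the minima on both sides were optimised at B3LYP-D3(BJ)/def2-SVP. Every other level in this answer is a single point on those structures. Two questions are open. How high is the barrier at the geometry's own level, and how far does the number differ at each of the others?

The setting, unless another is named: electronic energy, B3LYP-D3(BJ)/def2-SVP, the gas phase, with a barrier measured from the separated molecules. For the climb to the saddle point, the calculation gives a barrier that comes to 11.9 kcal/mol above the separated molecules, in electronic energy at B3LYP-D3(BJ)/def2-SVP in the gas phase. What of the product side? The two sides of the equation stand apart by a -69.4 kcal/mol reaction energy between the separate, relaxed molecules of the two sides, in electronic energy at B3LYP-D3(BJ)/def2-SVP in the gas phase.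

Three further levels remain, and they share one functional and differ in basis set. The first is ωB97X-D/def2-SVP. The saddle point here comes out with a barrier that comes to 17.0 kcal/mol above the separated molecules, in electronic energy at ωB97X-D/def2-SVP//B3LYP-D3(BJ)/def2-SVP in the gas phase. For the two sides of the equation, this single point returns a -76.1 kcal/mol reaction energy between the separate, relaxed molecules of the two sides, in electronic energy at ωB97X-D/def2-SVP//B3LYP-D3(BJ)/def2-SVP in the gas phase. How large is the shift against the geometry's own level? In electronic energy in the gas phase, the change from B3LYP-D3(BJ)/def2-SVP to ωB97X-D/def2-SVP//B3LYP-D3(BJ)/def2-SVP raises the barrier, counted from the separated molecules, by 5.1 kcal/mol.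

The next name on the list is ωB97X-D/def2-TZVP. This single point assigns the step a barrier that comes to 20.7 kcal/mol above the separated molecules, in electronic energy at ωB97X-D/def2-TZVP//B3LYP-D3(BJ)/def2-SVP in the gas phase. The product side stands at a -68.6 kcal/mol reaction energy between the separate, relaxed molecules of the two sides, in electronic energy at ωB97X-D/def2-TZVP//B3LYP-D3(BJ)/def2-SVP in the gas phase. And the shift for this level? In electronic energy in the gas phase, the change from B3LYP-D3(BJ)/def2-SVP to ωB97X-D/def2-TZVP//B3LYP-D3(BJ)/def2-SVP raises the barrier, counted from the separated molecules, by 8.8 kcal/mol.

The remaining level is ωB97X-D/6-311+G(d,p). On the same structures the step has a barrier that comes to 18.1 kcal/mol above the separated molecules, in electronic energy at ωB97X-D/6-311+G(d,p)//B3LYP-D3(BJ)/def2-SVP in the gas phase. Its two sides are separated by a -71.2 kcal/mol reaction energy between the separate, relaxed molecules of the two sides, in electronic energy at ωB97X-D/6-311+G(d,p)//B3LYP-D3(BJ)/def2-SVP in the gas phase. What is the shift in this last case? In electronic energy in the gas phase, the change from B3LYP-D3(BJ)/def2-SVP to ωB97X-D/6-311+G(d,p)//B3LYP-D3(BJ)/def2-SVP raises the barrier, counted from the separated molecules, by 6.2 kcal/mol.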